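`C[C@@H:1]1[C:3](c2ccoc2)=[CH:6][CH2:4][S:5]1(=O)=O`

The bonds to make and break, C1-S5, C4-S5, C1-C3, C6-C4 and C3-C6, all sit in this reaction: `C[C@@H:1]1[C:3](c2ccoc2)=[CH:6][CH2:4][S:5]1(=O)=O>>C/[CH:1]=[C:3](/c1ccoc1)[CH:6]=[CH2:4].O=[S:5]=O`. As drawn, from left to right, this step is a cheletropic loss of sulfur dioxide from a 3-sulfolene to a diene.

The reactant `C[C@@H:1]1[C:3](c2ccoc2)=[CH:6][CH2:4][S:5]1(=O)=O` is a five-membered ring of C1, C3, C6, C4 and S5. S5 is the ring sulfur, bonded to C1 and C4 and carrying two oxo oxygens, which makes it a sulfone group as drawn. C3 and C6 are the two alkene carbons, with the ring double bond between them. C1 and C4 are the two saturated carbons on either side of sulfur, C1 bonded to C3 and C4 bonded to C6.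

Now the substituents. C1 is a stereocentre and bears a methyl group and one hydrogen. C3 bears the furan ring, joined through a ring carbon that is not bonded to the furan oxygen, and carries no hydrogen. C6 bears one hydrogen. C4 is a methylene group. The furan atoms and the methyl carbon carry no labels, and none of their bonds is among those that change.

S5 leaves with both of its oxygens: C1-S5 breaks and C4-S5 breaks. The other three changes lie in the carbon chain: C1-C3 rises to a double bond, C6-C4 rises to a double bond, and C3-C6 drops to a single bond.

The diene `[CH2:4]=[CH:6]/[C:3](=[CH:1]\C)c1ccoc1` is an open chain, with C4 a terminal methylene end, C1 no longer a stereocentre, and the methyl group on C1 trans to the furan ring across the new double bond. The second product, `O=[S:5]=O`, is sulfur dioxide, with S5 now bonded to its two oxygens alone.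

In this class one molecule passes through the saddle point; level, geometries and harmonic frequencies: B3LYP-D3(BJ)/def2-SVP, gas phase; both barriers count from the reactant at its lowest located minimum. Vibrations keep half a quantum each even at absolute zero: the zero-point energy; its change on the way to the saddle point goes into the barrier. 23.5 kcal/mol in electronic energy, 21.5 kcal/mol with zero-point energy: a correction of -2.0 kcal/mol. In the 488 reactions counted for this class the median correction is -2.0 kcal/mol, four in five from -2.2 kcal/mol to -1.7 kcal/mol. What to try on a further reaction of the class: take off 2.0 kcal/mol, allow a margin of 0.3 kcal/mol; at least four cases in five stayed inside that. For this reaction the median correction gives 21.5 kcal/mol, the computed barrier 21.5 kcal/mol: a gap of 0.0 kcal/mol, inside the margin.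

How often such an estimate holds was counted on some computed cases of the class; for further cases it may hold less often.

With the geometries unchanged, a better level, ωB97M-V/def2-TZVP, gives this step an electronic barrier of 38.5 kcal/mol.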